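Here is the drawing in front of the forecaster: `c1(cn2c(cc1=O)C[N:4](CC2)Cc1c(cccc1)OC)O.[Br:1][CH2:9]c1ccc(F)cc1>>COc1ccccc1C[N@+:4]1([CH2:9]c2ccc(F)cc2)CCn2cc(O)c(=O)cc2C1.[Br-:1]`. As drawn, the step is a substitution of halide by a tertiary amine. What did the forecaster think at that moment? The forecaster reasoned that the lone pair of the ring amine N4 would attack C9 from the back and expel bromide. It expected two neutral partners to become a charge-separated pair, with nothing around them to support that separation.

How would you weigh the barrier from there? Several features should ease the step, in the forecaster's view. The benzylic carbon C9 should be activated, since the ring would conjugate with the orbital developing there. Bromide should be a good leaving group, with a weak carbon-bromine bond to give up. The forecaster thought the amine fairly nucleophilic. The forecaster judged that the two benzylic-type substituents and the ring on N4 would cost some energy. The forecaster pictured the polar pyridinone and its hydroxyl group helping to stabilize the departing bromide. Bringing two molecules together should cost free energy as well. From these terms the forecaster inferred a single figure for the barrier.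

And the two changing bonds at the transition state? The forecaster reasoned that charge separation would be needed only late, so that C9-Br1 should be strongly stretched. It expected N4-C9 to be fairly advanced but long, because the benzylic centre should tolerate a loose transition state.

Now open the calculation. Both geometries and energies were computed with OrbMol v2, a neural network potential. Throughout what comes, the zero is the isolated molecules, in gas-phase free energy (low modes treated after Grimme, at 298 K and 1 atm), except where stated. How high is the climb? You get a barrier of 36.6 kcal/mol. The blind forecast of 26.0 kcal/mol for the barrier ended up 10.6 kcal/mol too low. The path was traced from one starting conformer.

What does the transition state look like? Charges and Wiberg bond orders were taken from GFN2-xTB. Its geometry has N4-C9-Br1 at 157° at the transition state. For the two changing bonds you read N4-C9 with a bond order of 0.37 at the saddle and C9-Br1 with a bond order of 0.41. And where has the charge gone? The substrate has given up charge at the transition state, and the fluorobenzyl bromide has taken up charge at the transition state.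

Now the lengths, beginning with the carbon-bromine bond. You find a C9-Br1 distance of 1.97 Å in the path's first minimum and C9-Br1 measuring 2.66 Å at the transition state. The guess of 2.55 Å for C9-Br1 ended up 0.11 Å too short. Then the bond to nitrogen: the calculation yields an N4-C9 separation of 1.54 Å at the product end and N4-C9 measuring 1.97 Å in the transition state. On this length, the forecast of 2.08 Å for N4-C9 turned out 0.11 Å too long. The potential approximates ωB97M-V/def2-TZVPD.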